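Look at `C[C:2]1=[C:4](c2ccc(C#N)cc2)[CH2:7][S:1](=O)(=O)[CH2:5]1` and begin with what sits where. You have a five-membered ring made of S1, C5, C2, C4 and C7. S1 carries two oxygens. C5 and C7 are methylene carbons, one on each side of S1. C2 and C4 share the double bond of the ring. C2 bears a methyl group, and C4 bears a phenyl ring with a cyano group para to its bond to C4.

Which bonds have to change on the way to `[CH2:5]=[C:2](C)[C:4](=[CH2:7])c1ccc(C#N)cc1` and `O=[S:1]=O`? Read it off the drawings. C7-S1 breaks and C5-S1 breaks, so the sulfur leaves with its two oxygens as sulfur dioxide. In the same step, C7-C4 rises to a double bond, C2-C5 rises to a double bond, and C4-C2 drops to a single bond. The ring is gone, and a diene remains.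

The saddle point of this step and the minima on both sides were optimised at B3LYP-D3(BJ)/def2-SVP. Every other level in this case is a single point on those geometries. That leaves you with some open questions. How high is the barrier at the level of the geometries? What do two other levels do to that figure for this one saddle point? And what energy separates the two sides of the reaction?

You need one convention before any energy appears: unless something else is named, an energy here is an electronic energy at B3LYP-D3(BJ)/def2-SVP in the gas phase, and a barrier is counted from the reactant at its lowest located minimum.

Take the shifts next. What happens when you keep the geometries and change the level? Set against B3LYP-D3(BJ)/def2-SVP, M06-2X/def2-TZVP//B3LYP-D3(BJ)/def2-SVP raises the barrier, counted from the reactant at its lowest located minimum, by 12.9 kcal/mol, both in electronic energy in the gas phase. And the remaining level? Set against B3LYP-D3(BJ)/def2-SVP, PBE0-D3(BJ)/def2-SVP//B3LYP-D3(BJ)/def2-SVP raises the barrier, counted from the reactant at its lowest located minimum, by 7.5 kcal/mol, both in electronic energy in the gas phase.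

Now for the barriers themselves: how high does each level place this saddle point? With the saddle point and the minima on both sides kept as optimised at B3LYP-D3(BJ)/def2-SVP, the barrier in electronic energy above the reactant at its lowest located minimum in the gas phase comes to 20.3 kcal/mol at B3LYP-D3(BJ)/def2-SVP, 33.2 kcal/mol at M06-2X/def2-TZVP and 27.8 kcal/mol at PBE0-D3(BJ)/def2-SVP.

Finally, turn from the saddle point to the two ends of the reaction, with the diene and sulfur dioxide on one side and the ring on the other. What lies between them? The calculation gives a reaction energy of 9.5 kcal/mol in electronic energy between the separate, relaxed molecules of the two sides at B3LYP-D3(BJ)/def2-SVP in the gas phase. Alongside it stands a reaction energy of 17.9 kcal/mol in electronic energy between the separate, relaxed molecules of the two sides at M06-2X/def2-TZVP//B3LYP-D3(BJ)/def2-SVP in the gas phase. The third value is a reaction energy of 21.3 kcal/mol in electronic energy between the separate, relaxed molecules of the two sides at PBE0-D3(BJ)/def2-SVP//B3LYP-D3(BJ)/def2-SVP in the gas phase.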